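`C[C:7](C)([OH:6])[C@:8](C)(O)[O:1]O`

Two neighbouring carbons, C7 and C8, carry all the oxygen atoms in the step `C[C:7](C)([OH:6])[C@:8](C)(O)[O:1]O>>C[C:7](C)([O:1]O)[C:8](C)(O)[OH:6]`. Sorted by what happens to the bonds, this step stands with steps that start from one molecule, from two public data sets, recomputed alike, in which likewise two carbon-oxygen bonds form and two carbon-oxygen bonds break. Of a structure only the changing bonds, and which of them have an atom in common, decide on membership; 9 non-hydrogen atoms is the largest member's size. The reactant `C[C:7](C)([OH:6])[C@:8](C)(O)[O:1]O` is one open-chain, uncharged molecule with a skeleton of five carbons. C7 bears two methyl groups and the hydroxyl oxygen O6. Its neighbour C8 bears one methyl group, an unlabelled hydroxyl group and a hydroperoxy group, attached through O1, whose outer oxygen carries a hydrogen. With four different substituents, C8 is a stereocentre as drawn; C7, with its two methyl groups, is none. The two labelled oxygens exchange their carbons: C7-O6 breaks and C8-O1 breaks, while C8-O6 forms and C7-O1 forms. At the saddle point the reacting atoms C7, O6, C8 and O1 make up a ring of four atoms, in which the two breaking bonds alternate with the two forming bonds. The product is `C[C:8](O)([OH:6])[C:7](C)(C)[O:1]O`. C7 now bears the hydroperoxy group and C8 two hydroxyl groups, so the stereocentre at C8 is gone. Both barriers are electronic energies in the gas phase, counted from the minimum at the reactant end of the path, on geometries from B3LYP-D3(BJ)/def2-SVP. At M06-2X/def2-TZVP this step's barrier is 74.2 kcal/mol, at ωB97M-V/def2-TZVP 69.5 kcal/mol: a move by -4.7 kcal/mol. Over 127 steps of the class, computed alike, that change has a median of -5.4 kcal/mol; its middle eight tenths run from -6.3 kcal/mol to -3.8 kcal/mol: this step lies inside that span. In eight of ten or more of these steps the class's median, added to the barrier at M06-2X/def2-TZVP, gave the barrier at ωB97M-V/def2-TZVP to within 1.6 kcal/mol: on a next step of the class computed alike allow for that much. If nothing is added, this step's barrier at M06-2X/def2-TZVP is 4.7 kcal/mol off the one at ωB97M-V/def2-TZVP; once the median is added the distance is 0.7 kcal/mol (the sum: 68.8 kcal/mol): within the allowance. This step is itself among the 127 steps counted.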